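`Fc1ccc(/[N:2]=[CH:6]/[C:9](C(F)(F)F)=[N+:3]=[N-:8])cc1`

The imine nitrogen N2 carries a phenyl ring with fluorine at the para position. Its double-bond partner C6 bears one hydrogen and is bonded to C9. C9 holds the trifluoromethyl group and the diazo unit, with N3 attached to C9 and N8 at the end of the chain. N3 has the formal positive charge, N8 the formal negative one. I write the step down: `Fc1ccc(/[N:2]=[CH:6]/[C:9](C(F)(F)F)=[N+:3]=[N-:8])cc1>>Fc1ccc(-[n:2]2[n:8][n:3][c:9](C(F)(F)F)[cH:6]2)cc1`. The step drawn here, read from left to right, is a ring closure of an alpha-diazoimine to a 1,2,3-triazole. One bond forms as drawn, N2-N8. That closes a five-membered ring of N2, N8, N3, C9 and C6. The aryl ring stays on N2, the trifluoromethyl group stays on C9, and C6 keeps its hydrogen.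

The saddle point and the minima on both sides were optimised at B3LYP-D3(BJ)/def2-SVP. Every other level I use is a single point on those structures. I have three open questions. How high is the barrier at the level of the optimisation? What is the reaction energy there? How far do those numbers differ at the other levels?

What follows is electronic energy at B3LYP-D3(BJ)/def2-SVP in the gas phase, with each barrier counted from the reactant at its lowest located minimum, wherever nothing else is named. I begin at the level of the optimisation. The calculation finds a barrier of 5.9 kcal/mol at B3LYP-D3(BJ)/def2-SVP in the gas phase, in electronic energy, above the reactant at its lowest located minimum. The closure to the triazole comes with a -19.7 kcal/mol reaction energy at B3LYP-D3(BJ)/def2-SVP in the gas phase, in electronic energy, between the reactant and the product, each at its lowest located minimum.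

I take the next level by name: B3LYP/def2-SVP. Here I get a barrier of 6.5 kcal/mol at B3LYP/def2-SVP//B3LYP-D3(BJ)/def2-SVP in the gas phase, in electronic energy, above the reactant at its lowest located minimum. For the whole step there is a -18.9 kcal/mol reaction energy at B3LYP/def2-SVP//B3LYP-D3(BJ)/def2-SVP in the gas phase, in electronic energy, between the reactant and the product, each at its lowest located minimum. With B3LYP-D3(BJ)/def2-SVP as the reference, B3LYP/def2-SVP//B3LYP-D3(BJ)/def2-SVP moves the barrier, counted from the reactant at its lowest located minimum, by no more than 0.6 kcal/mol, in electronic energy in the gas phase: the two values count as about the same.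

Another basis set comes next: B3LYP/6-31G(d). The saddle point now stands at a barrier of 6.4 kcal/mol at B3LYP/6-31G(d)//B3LYP-D3(BJ)/def2-SVP in the gas phase, in electronic energy, above the reactant at its lowest located minimum. The step as a whole has a -19.7 kcal/mol reaction energy at B3LYP/6-31G(d)//B3LYP-D3(BJ)/def2-SVP in the gas phase, in electronic energy, between the reactant and the product, each at its lowest located minimum. With B3LYP-D3(BJ)/def2-SVP as the reference, B3LYP/6-31G(d)//B3LYP-D3(BJ)/def2-SVP moves the barrier, counted from the reactant at its lowest located minimum, by no more than 0.5 kcal/mol, in electronic energy in the gas phase: the two values count as about the same.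

Now I return to the first basis set with another functional: PBE0-D3(BJ)/def2-SVP. I find a barrier of 6.3 kcal/mol at PBE0-D3(BJ)/def2-SVP//B3LYP-D3(BJ)/def2-SVP in the gas phase, in electronic energy, above the reactant at its lowest located minimum. The ring closure carries a -25.4 kcal/mol reaction energy at PBE0-D3(BJ)/def2-SVP//B3LYP-D3(BJ)/def2-SVP in the gas phase, in electronic energy, between the reactant and the product, each at its lowest located minimum. With B3LYP-D3(BJ)/def2-SVP as the reference, PBE0-D3(BJ)/def2-SVP//B3LYP-D3(BJ)/def2-SVP moves the barrier, counted from the reactant at its lowest located minimum, by no more than 0.4 kcal/mol, in electronic energy in the gas phase: the two values count as about the same.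

One level remains, with its own functional and basis set: M06-2X/6-311+G(d,p). The calculation there yields a barrier of 10.0 kcal/mol at M06-2X/6-311+G(d,p)//B3LYP-D3(BJ)/def2-SVP in the gas phase, in electronic energy, above the reactant at its lowest located minimum. The triazole comes with a -22.2 kcal/mol reaction energy at M06-2X/6-311+G(d,p)//B3LYP-D3(BJ)/def2-SVP in the gas phase, in electronic energy, between the reactant and the product, each at its lowest located minimum. With B3LYP-D3(BJ)/def2-SVP as the reference, M06-2X/6-311+G(d,p)//B3LYP-D3(BJ)/def2-SVP gives a barrier, counted from the reactant at its lowest located minimum, that is 4.1 kcal/mol higher, in electronic energy in the gas phase.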